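What happens to the bonds in the step `COC(OC)[N+:8](=[CH2:2])[CH-:10]/[CH:6]=[CH:1]\[CH3:5]>>COC(OC)[N:8]([CH3:2])/[CH:10]=[CH:6]\[CH:1]=[CH2:5]`, and how high is its barrier?

The bond H5-C2 has to be made and the bond H5-C5 has to be broken. The step drawn here, read from left to right, is a [1,6] shift of hydrogen from a methyl group, cis to the dipole on the far carbon of the vinyl group, to the methylene end of a vinyl azomethine ylide, giving an N-methyl-1-aminodiene.

The reactant is a neutral molecule with two formal charges: N8 bears the positive charge and C10 the negative one. N8 carries three substituents: C2, a methylene carbon joined to it by a double bond; C10, joined by a single bond; and a carbon that bears two methoxy groups and one hydrogen. C10 bears one hydrogen and is bonded to C6, and a double bond joins C6 to C1. C1 bears the methyl carbon C5, which holds H5 and two further hydrogens, and C5 stands cis to C10 across that double bond. As H5 passes from C5 to C2, C5-C1 rises to a double bond, C1-C6 drops to a single bond, C6-C10 rises to a double bond and N8-C2 drops to a single bond. In the product, C2 is a methyl group on N8, which has no formal charge, and C5 is the methylene end of the diene.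

On geometries from B3LYP-D3(BJ)/def2-SVP throughout: electronic energies in the gas phase, with barriers from the reactant at its lowest located minimum. Between B3LYP/def2-SVP and B3LYP-D3(BJ)/def2-SVP this step's barrier moves by -3.2 kcal/mol: from 8.5 kcal/mol to 5.3 kcal/mol. Its class, 127 steps computed alike, has a median of -1.5 kcal/mol for that change, with eight of ten from -2.2 kcal/mol to -0.2 kcal/mol: this step lies under the lower end of that span. What carries over to a next step computed alike is the barrier at B3LYP/def2-SVP plus the class's median, with an allowance of 1.3 kcal/mol, as an estimate of the barrier at B3LYP-D3(BJ)/def2-SVP: among the steps counted the allowance covered eight of ten or more. If nothing is added, this step's barrier at B3LYP/def2-SVP is 3.2 kcal/mol off the one at B3LYP-D3(BJ)/def2-SVP; the sum with the median, 7.0 kcal/mol, is 1.7 kcal/mol off, outside the allowance. This step is not among the 127 steps counted.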